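Two reactants stand on the left of the drawing, and one ring carbon there bears a chlorine: `c1ccc(-n2cnc3ccc[c:2]([Cl:8])c32)cc1.c1cc[n-:4]c1>>[Cl-:8].c1ccc(-n2cnc3ccc[c:2](-[n:4]4cccc4)c32)cc1`.

The substrate is a six-membered carbon ring fused to a five-membered ring with two nitrogens, and a phenyl group stands on one of those nitrogens. C2 bears Cl8. One neighbour of C2 is a ring carbon with a hydrogen; the other is a fusion carbon, and that fusion carbon bears the nitrogen with the phenyl group. The pyrrolide is a five-membered ring. Its nitrogen, N4, carries the formal negative charge.

Which bonds change? C2-N4 forms and Cl8-C2 breaks. The step is an attack of an anion at an aromatic carbon that bears a halogen.

How high is the barrier of this step? Throughout, barriers count from the isolated molecules, as gas-phase electronic energy, unless said otherwise. OrbMol v2 (a neural network potential) supplied both geometries and energies. The calculation gives the step a 2.7 kcal/mol barrier, in electronic energy, above the isolated molecules. The barrier rests on a single starting conformer.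

Does that number stay put in another kind of energy? In the treatment of low modes after Grimme, each vibration's entropy lies between that of a harmonic oscillator and that of a free rotor, the softer the vibration the closer to the rotor, while zero-point energy and enthalpy stay harmonic. The barrier from the separated molecules climbs by 13.4 kcal/mol as free energy (low modes treated after Grimme, at 298 K and 1 atm) takes the place of electronic energy. The step then carries a 16.1 kcal/mol barrier, in free energy, above the isolated molecules.

From where is the barrier counted? Two partners offer two zeros: the separate molecules, used so far, and the minimum that the two form with each other. Counting from the complex of the two partners instead of the isolated molecules adds 16.9 kcal/mol to the electronic barrier. On the second zero, the step has a 19.6 kcal/mol barrier, in electronic energy, above the complex of the two partners. The same saddle point also carries a 19.8 kcal/mol barrier, in free energy, above the complex of the two partners.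

What stands on the product side? The step has a -37.9 kcal/mol reaction energy, in electronic energy, between the two end minima, with the products together as one complex (a count from the complex of the reactants, not from the isolated molecules). The potential was trained to match ωB97M-V in def2-TZVPD. A correction fitted to DFT on related steps lowered the energy of the saddle point by three tenths of a kcal/mol.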